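`C[Si](C)(C)[N:8]=[N+:9]=[N-:1].N#C[C:4]#[C:3]C#N`

A trimethylsilyl group sits on N8 of the azide `C[Si](C)(C)[N:8]=[N+:9]=[N-:1]`, N1 at the other end of the azide carries no group, and on the alkyne `N#C[C:4]#[C:3]C#N` each of the two triple-bond carbons, C3 and C4, bears a cyano group. The whole step as drawn is `C[Si](C)(C)[N:8]=[N+:9]=[N-:1].N#C[C:4]#[C:3]C#N>>C[Si](C)(C)[n:8]1[n:9][n:1][c:3](C#N)[c:4]1C#N`. As drawn, from left to right, this step is a 1,3-dipolar cycloaddition of an azide to an alkyne. In the drawing, N8-C4 forms and N1-C3 forms. The product `C[Si](C)(C)[n:8]1[n:9][n:1][c:3](C#N)[c:4]1C#N` holds a five-membered ring of N8, N9, N1, C3 and C4.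

The forecaster reasoned that the silyl group would donate density to N8. It reasoned that the two cyano groups would pull density from C3 and C4 and lower the empty orbitals of the alkyne. The forecaster expected this pairing to bring the frontier orbitals close and to bring the barrier down against an unactivated alkyne. The forecaster reasoned that two pi bonds would be traded for two sigma bonds. It expected the new ring to add stabilization and the cyano groups to stay conjugated with it. The step should therefore run downhill.

Here the level is ωB97M-V/def2-TZVP//B3LYP-D3(BJ)/def2-SVP in the gas phase, energies are told in electronic energy and a barrier is measured from the separated molecules, save where something else is named. The calculation gives the step a 15.1 kcal/mol barrier above the separated molecules, in electronic energy at ωB97M-V/def2-TZVP//B3LYP-D3(BJ)/def2-SVP in the gas phase. The blind forecast of 12.0 kcal/mol for the barrier in electronic energy above the separated molecules at ωB97M-V/def2-TZVP//B3LYP-D3(BJ)/def2-SVP in the gas phase lies 3.1 kcal/mol under the calculated value.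

With zero-point energy counted, the same saddle point has a 15.7 kcal/mol barrier above the separated molecules, in electronic energy with zero-point energy at ωB97M-V/def2-TZVP//B3LYP-D3(BJ)/def2-SVP in the gas phase. Enthalpy brings a 15.2 kcal/mol barrier above the separated molecules, in enthalpy at ωB97M-V/def2-TZVP//B3LYP-D3(BJ)/def2-SVP in the gas phase. The free-energy figure is a 26.7 kcal/mol barrier above the separated molecules, in free energy (harmonic, 1 atm) at ωB97M-V/def2-TZVP//B3LYP-D3(BJ)/def2-SVP in the gas phase.

Grimme's treatment of low modes gives each vibration an entropy between that of a harmonic oscillator and that of a free rotor, closer to the rotor the softer the vibration, and it leaves zero-point energy and enthalpy harmonic. With that treatment the step shows a 27.3 kcal/mol barrier above the separated molecules, in free energy (low modes after Grimme, 1 atm) at ωB97M-V/def2-TZVP//B3LYP-D3(BJ)/def2-SVP in the gas phase. Changing the standard state gives a 25.4 kcal/mol barrier above the separated molecules, in free energy (low modes after Grimme, 1 M) at ωB97M-V/def2-TZVP//B3LYP-D3(BJ)/def2-SVP in the gas phase. With harmonic modes on that same standard state, the step has a 24.8 kcal/mol barrier above the separated molecules, in free energy (harmonic, 1 M) at ωB97M-V/def2-TZVP//B3LYP-D3(BJ)/def2-SVP in the gas phase.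

Now for where the step leads. The path closes with a -58.3 kcal/mol reaction energy between the minima at the two ends of the path, in electronic energy at B3LYP-D3(BJ)/def2-SVP in the gas phase. The same path shows a -65.8 kcal/mol reaction energy between the minima at the two ends of the path, in electronic energy at ωB97M-V/def2-TZVP//B3LYP-D3(BJ)/def2-SVP in the gas phase. The two sides have a -70.5 kcal/mol reaction energy between the separate, relaxed molecules of the two sides, in electronic energy at ωB97M-V/def2-TZVP//B3LYP-D3(BJ)/def2-SVP in the gas phase. The blind forecast of -62.0 kcal/mol for the reaction energy in electronic energy between the separate, relaxed molecules of the two sides at ωB97M-V/def2-TZVP//B3LYP-D3(BJ)/def2-SVP in the gas phase lies 8.5 kcal/mol over the calculated value.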